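Which groups sit on or next to the reacting atoms? The step as drawn is `COC(=O)[C:4]#[N+:9][S-:6].CC(C)C(=O)[CH:3]=[CH2:8]>>COC(=O)[C:4]1=[N:9][S:6][CH2:8][C@H:3]1C(=O)C(C)C`. The step drawn here, read from left to right, is a 1,3-dipolar cycloaddition of a nitrile sulfide to an alkene.

What does the nitrile sulfide `COC(=O)[C:4]#[N+:9][S-:6]` bring? It brings a chain of three reacting atoms: C4, N9 and S6. C4 is triple-bonded to N9, which bears the formal positive charge, and the terminal sulfur S6, bonded to N9, bears the formal negative charge. The one substituent on this chain is a methyl ester group, and its carbonyl carbon is attached directly to C4. C4 carries no hydrogen.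

What does the alkene `CC(C)C(=O)[CH:3]=[CH2:8]` bring? It is a vinyl ketone, with its double bond between C3 and C8. C3 bears one hydrogen and the carbonyl carbon of a ketone group, whose other side is an isopropyl group. C8 is a methylene end with two hydrogens.

Which bonds change, and between which atoms? Two new bonds join the ends of the chain to the ends of the alkene. C4-C3 forms, linking the carbon that bears the ester group to the carbon that bears the ketone group. S6-C8 forms, linking the sulfur to the methylene end. C4-N9 drops to a double bond, and C3-C8 drops to a single bond.

What is new in the product `COC(=O)[C:4]1=[N:9][S:6][CH2:8][C@H:3]1C(=O)C(C)C`? It contains a five-membered ring of three carbons, one nitrogen and one sulfur, and it carries no formal charges. In that ring, C4 bears the ester group, and C3 bears the ketone group and its hydrogen and is drawn as a stereocentre.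

Both barriers are electronic energies in the gas phase, counted from the complex of the two partners, on geometries from B3LYP-D3(BJ)/def2-SVP. A complex of the two molecules lies 8.3 kcal/mol below them at B3LYP-D3(BJ)/def2-SVP, and the saddle point 1.2 kcal/mol below them: counted from the separated molecules the barrier would be negative, so the barriers here count from the complex. The depth of the complex is no sharp number here: in a double-zeta basis close partners borrow each other's basis functions, and that lowers both the complex and the transition state by a few kcal/mol against the separated molecules.

7.1 kcal/mol at B3LYP-D3(BJ)/def2-SVP, 9.2 kcal/mol at ωB97M-V/def2-TZVP: this step's barrier moves by +2.1 kcal/mol between the two. The class's own record, 667 steps computed alike: a median move of +2.8 kcal/mol, eight of ten from +1.7 kcal/mol to +4.0 kcal/mol: this step lies inside that span. The barrier at B3LYP-D3(BJ)/def2-SVP with the class's median added came within 1.2 kcal/mol of the barrier at ωB97M-V/def2-TZVP in eight of ten or more of these steps: allow for as much on a next step of the class. On this step itself 7.1 kcal/mol with the median added gives 9.9 kcal/mol, 0.7 kcal/mol from the 9.2 kcal/mol at ωB97M-V/def2-TZVP: within that allowance; with nothing added the two barriers lie 2.1 kcal/mol apart; this step is itself among the 667 steps counted.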